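Start with what sits on the reacting carbons. In the diene `F/[CH:2]=[CH:3]/[CH:4]=[CH2:1]` the fluorine is carried by C2, one end of the four-carbon chain, while the other end, C1, is a plain methylene. In the partner `C=CC(=O)[CH:7]=[CH2:6]` the carbonyl group is attached to C7, C6 is a methylene end, and a further vinyl group hangs on the other side of the carbonyl. C1-C6 forms and C2-C7 forms, so a six-membered carbocycle closes. C4-C3 rises to a double bond, and C1-C4, C3-C2 and C6-C7 each drop to a single bond. In the product `C=CC(=O)[C@@H]1CCC=C[C@@H]1F` the fluorine and the acyl group end up on neighbouring ring carbons. The path considered is the endo one, with the carbonyl group s-cis to the reacting C6-C7 double bond, and the reacting atoms form a ring of six atoms at the saddle point.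

The forecaster reasoned that fluorine would help the diene only weakly and would get in the way at the bond made next to it. It thought that a ketone would be a middling activator, and that the spare vinyl group would dilute its effect. The barrier was therefore expected toward the upper end of what such cycloadditions usually cost. For the reaction energy the forecaster argued that trading two pi bonds for two sigma bonds should release a lot of energy, and that the conjugation given up in both partners should take a little of it back.

Now the energies, and a convention for them: barriers are counted from the separated molecules; unless something else is named they are given in electronic energy, in the gas phase, at ωB97M-V/def2-TZVP//B3LYP-D3(BJ)/def2-SVP. For the climb to the saddle point the calculation gives a barrier in electronic energy above the separated molecules at ωB97M-V/def2-TZVP//B3LYP-D3(BJ)/def2-SVP in the gas phase that comes to 14.3 kcal/mol. On the height of that climb: the blind forecast of 21.5 kcal/mol for the barrier in electronic energy above the separated molecules at ωB97M-V/def2-TZVP//B3LYP-D3(BJ)/def2-SVP in the gas phase was 7.2 kcal/mol too high. The ring closure comes with a -46.3 kcal/mol reaction energy in electronic energy between the separate, relaxed molecules of the two sides at ωB97M-V/def2-TZVP//B3LYP-D3(BJ)/def2-SVP in the gas phase. The blind forecast of -36.0 kcal/mol for the reaction energy in electronic energy between the separate, relaxed molecules of the two sides at ωB97M-V/def2-TZVP//B3LYP-D3(BJ)/def2-SVP in the gas phase was 10.3 kcal/mol too high.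

From where does one count? The two molecules can form a complex on the way in, and starting there the same saddle point has a barrier in electronic energy above the complex of the two partners at ωB97M-V/def2-TZVP//B3LYP-D3(BJ)/def2-SVP in the gas phase that comes to 16.0 kcal/mol. At the level that supplied the geometries, counted from the complex of the two partners the barrier in electronic energy at B3LYP-D3(BJ)/def2-SVP in the gas phase is 3.2 kcal/mol higher than counted from the separated molecules. The depth of the complex is no sharp number here: in a double-zeta basis close partners borrow each other's basis functions, and that lowers both the complex and the transition state by a few kcal/mol against the separated molecules.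

The other thing that can be varied is the method used for the energy. In a side-by-side view, keeping the structures of the saddle point and of the minima on both sides as B3LYP-D3(BJ)/def2-SVP gave them, the barrier in electronic energy above the separated molecules in the gas phase is 7.1 kcal/mol at B3LYP-D3(BJ)/def2-SVP, 16.7 kcal/mol at B3LYP/6-31G(d), 11.5 kcal/mol at M06-2X/6-311+G(d,p), 15.0 kcal/mol at ωB97X-D/def2-TZVP and 14.3 kcal/mol at ωB97M-V/def2-TZVP. Taking the shifts one at a time, going from B3LYP-D3(BJ)/def2-SVP to B3LYP/6-31G(d)//B3LYP-D3(BJ)/def2-SVP, in electronic energy in the gas phase, raises the barrier, counted from the separated molecules, by 9.6 kcal/mol. Next, going from B3LYP-D3(BJ)/def2-SVP to M06-2X/6-311+G(d,p)//B3LYP-D3(BJ)/def2-SVP, in electronic energy in the gas phase, raises the barrier, counted from the separated molecules, by 4.4 kcal/mol. Finally, going from B3LYP-D3(BJ)/def2-SVP to ωB97X-D/def2-TZVP//B3LYP-D3(BJ)/def2-SVP, in electronic energy in the gas phase, raises the barrier, counted from the separated molecules, by 7.9 kcal/mol.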